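I start with what is drawn. `N[CH:8]1[O:5][CH2:2][CH2:3]1` is a ring of four atoms as drawn: C8, O5, C2, C3. C8 carries an amino group and sits next to the ring oxygen O5. C2 is a plain methylene between O5 and C3. C3 is a plain methylene too, joined to C8.

Now the products. `[CH2:3]=[CH:8]N` keeps the amino group on C8. `[CH2:2]=[O:5]` takes O5 and C2 away. I go through the bonds one at a time. C2-C3 breaks. C8-O5 breaks. C8-C3 rises to a double bond. C2-O5 rises to a double bond. Two ring bonds are cut, the other two ring bonds stay and turn double. I commit to that reading: the ring splits into two pieces across opposite bonds.

At the saddle point the reacting atoms form a ring of four atoms. Its geometry, and those of the minima on both sides, were optimised at B3LYP-D3(BJ)/def2-SVP.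

What is open? How high is the climb out of the reactant minimum? What does each of the other levels make of it as a single point? How does the reaction energy come out at each level? And what does the dispersion term do to the barrier?

I need a convention before any energy: barriers are counted from the minimum at the reactant end of the path; unless something else is named they are given in electronic energy, in the gas phase, at B3LYP-D3(BJ)/def2-SVP.

Barriers come next in my plan. On the geometries optimised at B3LYP-D3(BJ)/def2-SVP, the saddle point's and those of the minima on both sides, the barrier in electronic energy above the minimum at the reactant end of the path in the gas phase comes to 42.8 kcal/mol at B3LYP-D3(BJ)/def2-SVP, 43.3 kcal/mol at B3LYP/def2-SVP, 46.1 kcal/mol at M06-2X/def2-TZVP and 45.2 kcal/mol at ωB97M-V/def2-TZVP.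

Reaction energies are my next stop, level by level. For the geometry's own level I note an 8.0 kcal/mol reaction energy in electronic energy between the minima at the two ends of the path at B3LYP-D3(BJ)/def2-SVP in the gas phase. Next I write down an 8.2 kcal/mol reaction energy in electronic energy between the minima at the two ends of the path at B3LYP/def2-SVP//B3LYP-D3(BJ)/def2-SVP in the gas phase. Then comes an 11.1 kcal/mol reaction energy in electronic energy between the minima at the two ends of the path at M06-2X/def2-TZVP//B3LYP-D3(BJ)/def2-SVP in the gas phase. The fourth entry is a 12.0 kcal/mol reaction energy in electronic energy between the minima at the two ends of the path at ωB97M-V/def2-TZVP//B3LYP-D3(BJ)/def2-SVP in the gas phase.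

Now the shifts against the geometry's own level, in the same order. On dispersion: at B3LYP-D3(BJ)/def2-SVP, in electronic energy, the D3(BJ) dispersion term moves the barrier, counted from the minimum at the reactant end of the path, by 0.5 kcal/mol, which counts as about the same. Next level: going from B3LYP-D3(BJ)/def2-SVP to M06-2X/def2-TZVP//B3LYP-D3(BJ)/def2-SVP, in electronic energy in the gas phase, raises the barrier, counted from the minimum at the reactant end of the path, by 3.3 kcal/mol. And the remaining one: going from B3LYP-D3(BJ)/def2-SVP to ωB97M-V/def2-TZVP//B3LYP-D3(BJ)/def2-SVP, in electronic energy in the gas phase, raises the barrier, counted from the minimum at the reactant end of the path, by 2.4 kcal/mol.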